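The reactant `[N:3]#[C:2]C(N)C[CH:7](O)[OH:6]` carries two functional ends on one short carbon chain. C7 bears two hydroxyl groups and the hydrogen H7; one of these hydroxyl groups is O6 with its hydrogen H6. A methylene group joins C7 to a carbon that holds an amino group, and this carbon in turn holds the cyano group made of C2 and N3. In the product `[H]/[N:3]=[CH:2]/C(N)C[C:7](=[O:6])O` both hydrogens sit on the former cyano group. Comparison of the two drawings gives the list of changes. C2-H7 forms and N3-H6 forms. C7-H7 breaks and O6-H6 breaks. C7-O6 rises to a double bond, which turns the carbon with two hydroxyl groups into a carboxylic acid carbon, while the second hydroxyl group remains. The triple bond C2-N3 becomes a double bond in the imine. The six reacting atoms C7, H7, C2, N3, H6 and O6 form a ring at the transition state.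

What would one expect of such a double hydrogen transfer from the structures alone? The forecaster reasoned that a carbon-bound hydrogen has to leave C7 for a cyano carbon that it judged only weakly electrophilic. It reasoned that the gain from the new double bonds would be delivered late, so a demanding barrier was expected. The forecaster thought that the connecting chain and the amino neighbour would add to the cost. The forecaster judged the move of H6 to be the easier component, since it pictured the hydroxyl bond as polar and N3 as a reasonable acceptor. The oxygen-hydrogen bond was therefore expected to be stretched at the transition state, with H6 at a bonding distance from nitrogen. The forecaster concluded that O6-H6 should have given up a greater share of its bond order than N3-H6 had taken on.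

The geometry of the saddle point answers the question of distances, with lengths of 1.21 Å for C2-H7 and 1.47 Å for N3-H6 and 1.77 Å for C7-H7 and 1.12 Å for O6-H6 at the transition state. On the breaking bond of H6: the forecast of 1.12 Å for O6-H6 is exactly the calculated value and counts as a hit. On the forming bond of H6: the forecast of 1.32 Å for N3-H6 is 0.15 Å shorter than the calculated value and counts as a hit.

Distances alone do not say how far each bond has changed, and for this bond orders are used: the charges are IAO charges and the bond orders are of Wiberg's kind, in the IAO basis, at B3LYP-D3(BJ)/def2-SVP on the data set's geometries. For the hydrogen on carbon, C7-H7 has made 78% of its change in bond order at the transition state, and C2-H7 has made 73% of its change in bond order. For the hydrogen on oxygen, O6-H6 has made 35% of its change in bond order, and N3-H6 has made 32% of its change in bond order. On the two bonds of H6 set side by side: the blind forecast that O6-H6 would be further along than N3-H6 at the transition state does not hold: at the transition state, O6-H6 and N3-H6 are about equally far along. Between the two transfers, C7-H7 is further along than O6-H6 at the transition state, and C2-H7 is further along than N3-H6 at the transition state. The two heavy-atom bonds of the ring show a C7-O6 bond order of 1.30 at the transition state and a C2-N3 bond order of 2.20. What charge does the hydrogen between the two carbons carry? The calculation gives a charge of 0.03 e on H7, beside a charge of 0.32 e on H6. Over all four bonds, on average the four forming and breaking bonds stand at 54% of their change in bond order, and the saddle point is central.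

The remaining question is how high the saddle point stands, and a convention is needed for that: barriers are counted from the reactant as the data set optimised it on its own; unless something else is named they are given in electronic energy, in the gas phase, at B3LYP-D3/TZVP. The saddle point and the energies, at B3LYP-D3/TZVP, come from the RGD1 data set, which assigned the saddle point to this reaction with a trained classifier and reports no path followed from it at a DFT level; ours, on the data set's geometries, are the bond orders and charges, at B3LYP-D3(BJ)/def2-SVP. The calculation gives a barrier in electronic energy at B3LYP-D3/TZVP in the gas phase (above the reactant as the data set optimised it on its own) that comes to 67.9 kcal/mol. On the height of the barrier: the blind forecast of 42.0 kcal/mol for the barrier in electronic energy at B3LYP-D3/TZVP in the gas phase (above the reactant as the data set optimised it on its own) lies 25.9 kcal/mol under the calculated value. For the two sides of the step the calculation gives a -11.2 kcal/mol reaction energy in electronic energy at B3LYP-D3/TZVP in the gas phase (between the molecules of the two sides, each as the data set optimised it on its own). For the way back from the imine acid the calculation gives a reverse barrier in electronic energy at B3LYP-D3/TZVP in the gas phase (above the product as the data set optimised it on its own) that comes to 79.1 kcal/mol.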